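Which bonds have to be made and which broken? Read them off the reaction as drawn: `C[CH2:2][C@@H:9](N)[C:7](N)=O>>C/[CH:2]=[CH:9]\N.N[CH:7]=O`. The steps classed with this one are steps that start from one molecule, taken from two public data sets and computed anew; they share one pattern of bonds with it: a carbon-hydrogen bond forms, a carbon-carbon bond breaks, a carbon-hydrogen bond breaks and a carbon-carbon single bond becomes a double bond. In the steps of one class the same bonds change and the same ones share an atom; the members have at most 10 non-hydrogen atoms.

Here is your list by label: C7-H2 forms, C2-H2 breaks, C9-C7 breaks, and C9-C2 rises to a double bond. What do you have at the start? One molecule, a four-carbon chain that ends in an amide, with an amino group on the carbon next to the amide carbon. Where does H2 start? It is one of the two hydrogens on C2, a methylene carbon that also carries the methyl group. What sits on C9? An amino group and one hydrogen, beside its links to C2 and C7, and the drawing gives C9 a defined configuration. And C7? It is the amide carbon, with its carbonyl oxygen and its own amino group. At the saddle point, H2, C2, C9 and C7 form a ring of four atoms. What comes out? Two molecules. One is an aminopropene, whose new double bond joins C2, now bearing the methyl group and one hydrogen, to C9, now bearing the amino group and one hydrogen; as drawn, the methyl and amino groups stand on the same side of that double bond. The other is formamide, in which C7 now bears the former H2 in place of C9.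

One level throughout, B3LYP-D3(BJ)/def2-SVP, geometries and harmonic frequencies included; 298.15 K, an ideal gas at 1 atm; in this class one molecule passes through the saddle point; each barrier is taken from the minimum at the reactant end of the path. A free energy of activation holds more than the electronic barrier: the changes in zero-point energy and thermal enthalpy, and the entropy change times minus the temperature. -2.8 kcal/mol: that is the correction of this step, whose barrier is 96.8 kcal/mol in electronic energy and 94.0 kcal/mol in free energy. Among 270 steps of this class the correction runs from -6.1 kcal/mol to -2.0 kcal/mol in four cases of five, with -3.1 kcal/mol as its median; the step told here lies inside that range. An estimate for a further step of the class: its electronic barrier with 3.1 kcal/mol taken off, give or take 3.0 kcal/mol; at least four counted steps in five bear that out. The rule's answer for this step is 93.7 kcal/mol, the calculated barrier 94.0 kcal/mol; they part by 0.3 kcal/mol: inside the margin.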